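`COc1ccc([C:2]#[N+:4][CH2-:1])cc1.FC(F)C[C:9]#[CH:7]`

Bonds C2-C7 and C1-C9 have to be made, and no bond has to be broken outright, in the reaction as drawn: `COc1ccc([C:2]#[N+:4][CH2-:1])cc1.FC(F)C[C:9]#[CH:7]>>COc1ccc([C:2]2=[N:4][CH2:1][C:9](CC(F)F)=[CH:7]2)cc1`. The step drawn here, read from left to right, is a 1,3-dipolar cycloaddition of a nitrile ylide to an alkyne.

What are the two molecules? On the left stands `[CH2-:1][N+:4]#[C:2]c1ccc(OC)cc1`, with a chain of three atoms: C2, N4 and C1. C2 carries a benzene ring with a methoxy group para to it. The chain is drawn with a carbon-nitrogen triple bond, and the formal positive charge sits on N4, the middle atom. C1 is a methylene end, with two hydrogens and the formal negative charge. The second molecule, `[CH:7]#[C:9]CC(F)F`, is a terminal alkyne. Its triple bond runs between C7 and C9. C7 carries one hydrogen; C9 carries a methylene group that leads on to a carbon with two fluorines and a hydrogen.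

Which end meets which? As drawn, the aryl-bearing carbon C2 is joined to the hydrogen-bearing alkyne carbon C7, and the methylene end C1 is joined to the substituted alkyne carbon C9. C2-C7 is a new bond, C1-C9 is a new bond, and C7-C9 drops to a double bond. Nothing leaves either molecule: every atom of the two reactants stays in the one product.

What is new in `COc1ccc([C:2]2=[N:4][CH2:1][C:9](CC(F)F)=[CH:7]2)cc1`? A five-membered ring of C2, N4, C1, C9 and C7, holding a carbon-nitrogen double bond at the aryl-bearing carbon. C1 is now a ring methylene, and N4 and C1 carry no formal charge.

The geometries come from B3LYP-D3(BJ)/def2-SVP; the barriers, electronic energies in the gas phase, count from the separated molecules. The barrier of this step: 5.1 kcal/mol at B3LYP-D3(BJ)/def2-SVP; 7.9 kcal/mol at ωB97M-V/def2-TZVP; the move, +2.8 kcal/mol. Over 31 steps of the class, computed alike, that change has a median of +3.0 kcal/mol; its middle eight tenths run from +2.4 kcal/mol to +4.9 kcal/mol: this step lies inside that span. The barrier at B3LYP-D3(BJ)/def2-SVP with the class's median added came within 1.9 kcal/mol of the barrier at ωB97M-V/def2-TZVP in eight of ten or more of these steps: allow for as much on a next step of the class. This step's own sum, 8.1 kcal/mol, misses its barrier at ωB97M-V/def2-TZVP by 0.2 kcal/mol: within the allowance; with nothing added the two barriers lie 2.8 kcal/mol apart; this step is one of the 31 steps counted.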